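A: The bond that moves in `CC(=O)[NH:1][c:2]1c(=O)[nH]c2ccc(Cl)c[c:7]2[c:5]1-[c:3]1[cH:4]ccc[c:8]1Cl`, case A, is C5-C3. Around C5-C3 of case A, C2 bears a nitrogen substituent, C7 belongs to a fused ring, C8 bears a chlorine and C4 bears a hydrogen. The nitrogen on C2 carries an acetyl group, and C5 sits in a ring holding a carbonyl and a ring nitrogen, fused to a benzene ring with a chlorine on it.

B: Where do the geometries and energies come from?

A: Both energies and geometries were taken from a neural network potential, OrbMol v2. Next comes `N#Cc1c[cH:10][c:15](-[c:9]2[c:13]([Cl:12])nc3ncnn3[c:16]2[N:17]2CCCCCC2)[c:14](F)c1`, case B, where C9-C15 is the moving bond. Of the four atoms beside the axis of case B, C16 bears a nitrogen substituent, C13 bears a chlorine, C10 bears a hydrogen and C14 bears a fluorine. C9 belongs to a fused pair of rings rich in nitrogen, and the ring of C15 carries a nitrile group.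

B: The nitrogen on C16 sits in a saturated ring. A turn about C16-N17 of case B comes with the motion.

A: The last is `CCn1cnc2c(-c3cc[c:18]([F:22])[c:24](-[c:23]4[cH:20]cc(S(=O)(=O)CC)c[c:25]4Cl)[cH:19]3)cnnc21`, case C, turning about C24-C23. Around C24-C23 of case C, C19 bears a hydrogen, C18 bears a fluorine, C20 bears a hydrogen and C25 bears a chlorine. The ring of C23 carries a sulfonyl group with an ethyl end, and the ring of C24 carries a fused ring system with several nitrogens.

B: Each shows a turn around the bond between two aromatic rings, through the plane. Which atoms pass which on the way through?

A: At the saddle point C2 of case A faces C4 and C7 faces C8. Going through the plane brings C13 of case B past C10 and C16 past C14. In the flat form of case C C18 lines up with C20, and C19 with C25.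

B: How far do the rings swing?

A: At the saddle point the angle between the two ring planes of case A comes to 17°; it is about 70° before the turn and about 75° after the turn. The twist about C9-C15 of case B is about 65° before the turn, 18° at the saddle and about 65° after the turn. The angle between the two ring planes of case C is about 60° before the turn, 0° in the transition state and about 60° after the turn.

B: Which contacts tighten on the way?

A: Where C2 of case A passes C4, N1···H4 closes to 2.19 Å at the transition state. At the transition state, where C13 of case B meets C10, Cl12···H10 is down to 2.44 Å. At the transition state, where C18 of case C meets C20, F22···H20 is down to 1.90 Å.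

B: How do the barriers rank?

A: The zero is the starting form, in gas-phase electronic energy. The calculation places a saddle point 30.9 kcal/mol above the start for case A and finds a barrier of 25.8 kcal/mol for case B. The list ends with a climb of 11.7 kcal/mol to the saddle point for case C. Each barrier comes from one starting conformer only.

B: Do the end forms come back level with the starts?

A: The end of case A lies at 0.0 kcal/mol against the start, which counts as level. Counted from the start, the final form of case B is 1.6 kcal/mol higher. End minus start of case C comes to 0.4 kcal/mol, and the two count as level.

B: What reference stands behind these energies?

A: The potential was trained to match ωB97M-V with def2-TZVPD.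

B: How many routes over the top were computed?

A: One way over the top was located per molecule, and others may exist.

B: Do the neighbours of the axis account for every difference between the molecules?

A: The molecules differ in more than the groups beside the axis.

B: Put the barriers in order, then.

A: The barriers rise in the order case C, case B, case A.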